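Look at the board with me: `CCCn1nc2cc(-c3cccc(F)c3)ccc2c1N1CCN(C(=O)[CH:1]=[CH2:4])CC1.C1CCC([C:9]#[N+:5][O-:2])CC1>>CCCn1nc2cc(-c3cccc(F)c3)ccc2c1N1CCN(C(=O)[C@H:1]2[CH2:4][C:9](C3CCCCC3)=[N:5][O:2]2)CC1`. The forecaster reasoned that C9 would attack the terminal methylene C4 and that this bond should form ahead of the other. The forecaster was given the structures, the changing bonds, the method and the questions, but no number. The reaction is a cycloaddition of a nitrile oxide to a terminal alkene.

Now read the drawing yourself. C4 is the terminal methylene of the alkene, and C1 carries the amide carbonyl. C9 carries the cyclohexyl ring and stands at one end of the chain C9, N5, O2. Two bonds form: C4-C9 and C1-O2.

What about the other end of the nitrile oxide? The forecaster expected O2 to approach C1 and to stay looser there. How close should the atoms come at the saddle point? The forecaster argued, mistakenly, that a carbon-carbon bond would need a shorter distance for good overlap; carbon's orbitals are in fact more diffuse than oxygen's and overlap at longer range.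

And the barrier, what should you write down for it? The forecaster judged that the piperazine nitrogen would donate into the carbonyl and leave the alkene weakly activated. It expected the bending of the nitrile oxide at C9 and at N5 to be the main cost. It thought that early orbital interaction would repay part of that cost. It also expected attraction between the substrate and the cyclohexyl group to bring the saddle point down. The polar amide should add some electrostatic attraction with the nitrile oxide.

Now open the calculation. Both energies and geometries stem from the neural network potential OrbMol v2. The potential was built to copy ωB97M-V/def2-TZVPD. Energies and geometries both include a correction from a small network trained on like steps at the potential's target DFT level. Gas-phase electronic energy is meant, counted from the separated molecules.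

How close do C4 and C9 come? The optimised saddle point shows a C4-C9 separation of 2.12 Å. The guess of 2.24 Å for C4-C9 is 0.12 Å longer than the calculated value. What about the other contact? There you find C1-O2 at 2.32 Å in the transition structure. The guess of 2.42 Å for C1-O2 is 0.10 Å longer than the calculated value.

How far have the bonds changed at that point? GFN2-xTB yielded charges and Wiberg bond orders. The two new bonds show C4-C9 with a bond order of 0.29 at the saddle point and C1-O2 with a bond order of 0.17. Next to these you read C4-C1 with a bond order of 1.65, C9-N5 with a bond order of 2.10 and N5-O2 with a bond order of 1.35. Set beside these the finished ring, with a C4-C9 length of 1.51 Å at the product end and C1-O2 at 1.45 Å at the product end of the path.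

Now the energies. The step carries a reaction energy that comes to -50.1 kcal/mol, between the separate, relaxed molecules of both sides. What is the barrier? The computation shows a 7.1 kcal/mol barrier. The blind guess of 9.0 kcal/mol for the barrier lies 1.9 kcal/mol over the calculated value. A single starting conformer underlies the barrier.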